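What does replacing the 2-pyridyl group with a trifluoromethyl group do to the barrier of this cycloaddition, and to its transition state?

Let us start with what the drawing tells us. One member of the pair is `c1ccc([C:2]#[N+:5][S-:9])cc1.c1ccc(C[C:6]#[CH:3])nc1>>c1ccc(-[c:2]2[n:5][s:9][cH:3][c:6]2Cc2ccccn2)cc1`. The nitrile sulfide `[S-:9][N+:5]#[C:2]c1ccccc1` carries a phenyl ring on C2, and its chain runs from C2 through N5 to S9. The alkyne `[CH:3]#[C:6]Cc1ccccn1` has a hydrogen on C3, while C6 bears a methylene, and that methylene bears the 2-pyridyl ring. In the other member the nitrile sulfide stays, and the alkyne is `[CH:3]#[C:6]CC(F)(F)F`, whose methylene bears a trifluoromethyl group instead. The changed group therefore touches no reacting atom: it stands one atom away from C6. Both members form the same two new bonds, C2-C6 and S9-C3. The product ring has five atoms.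

Now, what might one predict from these structures alone? The forecaster reasoned that the dipole would give electron density to the alkyne. It expected that anything lowering the alkyne's acceptor orbital should lower the barrier. The forecaster thought the trifluoromethyl group would pull density from the triple bond through the methylene. The 2-pyridyl group was thought to be much closer to neutral. In the forecaster's view, the pyridyl ring might gain some contact with the dipole and offset part of that advantage. The forecaster concluded that the trifluoromethyl member would have the lower barrier, and it guessed the size of the gap.

Energies are given in electronic energy at ωB97M-V/def2-TZVP//B3LYP-D3(BJ)/def2-SVP in the gas phase and a barrier is counted from the separated molecules, unless something else is named. The blind forecast that the trifluoromethyl member would have the lower barrier does not hold: the barrier in electronic energy above the separated molecules at ωB97M-V/def2-TZVP//B3LYP-D3(BJ)/def2-SVP in the gas phase for the 2-pyridyl member, 9.4 kcal/mol, is lower than that for the trifluoromethyl member, 11.0 kcal/mol. Put as a single difference, the barrier in electronic energy above the separated molecules at ωB97M-V/def2-TZVP//B3LYP-D3(BJ)/def2-SVP in the gas phase of the 2-pyridyl member lies 1.6 kcal/mol below that of the trifluoromethyl member. As for the size of the gap, the blind forecast of 1.2 kcal/mol for the gap by which the trifluoromethyl member would lie below the other, both barriers taken in electronic energy above the separated molecules at ωB97M-V/def2-TZVP//B3LYP-D3(BJ)/def2-SVP in the gas phase, came out 2.8 kcal/mol too large.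

Next, let us open up the two transition states and take the bonds one at a time. Bond orders are Wiberg bond orders in the IAO basis, at B3LYP-D3(BJ)/def2-SVP. The changed group stands on the methylene at C6. The bond to ask about next is therefore C2-C6, and then S9-C3. The two members are about the same in the C2-C6 distance, the S9-C3 distance, the mean share of their change in bond order that the two forming bonds have made and the synchronicity, all at the transition state. Within the 2-pyridyl member, at the transition state of the 2-pyridyl member, S9-C3 and C2-C6 are about equally far along. For its partner, S9-C3 and C2-C6 are about equally far along at the transition state of the trifluoromethyl member. As for the position along the path, the transition state is early in both members.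

Now go to the far end of the step, where the ring is closed. There, the reaction energy in electronic energy between the separate, relaxed molecules of the two sides at ωB97M-V/def2-TZVP//B3LYP-D3(BJ)/def2-SVP in the gas phase for the trifluoromethyl member, -86.6 kcal/mol, is lower than that for the 2-pyridyl member, -85.4 kcal/mol.

Finally, look back at the barriers at the level used for the structures: the barrier in electronic energy above the separated molecules at B3LYP-D3(BJ)/def2-SVP in the gas phase for the trifluoromethyl member, 7.5 kcal/mol, is higher than that for the 2-pyridyl member, 5.2 kcal/mol.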